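I start with the drawing. The reaction is `c1csc([C:3]#[N+:5][O-:2])c1.C=CC[CH:1]=[CH2:4]>>C=CC[C@H:1]1[O:2][N:5]=[C:3](c2cccs2)[CH2:4]1`. On the left stands a three-atom unit: C3, N5 and O2. C3 carries a thiophene ring and is triple-bonded to N5. N5 carries O2. The formal charges sit on these two: plus on N5, minus on O2.

The other partner is a chain of five carbons with two double bonds. C1 and C4 are the atoms of one of them. C4 is a terminal methylene. C1 has one hydrogen and carries an allyl group, and the double bond of that allyl group is the second one of the chain. That second double bond reappears unchanged on the right, so I leave it aside. The thiophene ring also reappears unchanged.

The step drawn here, read from left to right, is a 1,3-dipolar cycloaddition of a nitrile oxide to an alkene.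

Now the right side. C1, O2, N5, C3 and C4 make up a ring of five atoms in the product. O2 has bonded to C1, the carbon with the allyl group. C3 has bonded to C4, the methylene end. So two bonds form: C3-C4 and O2-C1. C4-C1 drops to a single bond. C3-N5 is drawn triple on the left and double on the right. The formal charges are gone on the right. C1 is drawn as a stereocentre in the product.

That is all the drawing gives me. For the path I fix the terms now. What follows is electronic energy at B3LYP-D3(BJ)/def2-SVP in the gas phase, with each barrier counted from the complex of the two partners, wherever nothing else is named. For the changing bonds, bond orders are Wiberg bond orders in the IAO basis. I follow the path from the reactant end. The path runs in one stage.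

I keep my eyes on C3 and C4, and on O2 and C1. At 25% of the stretch of the path in which the bonds change, the electronic energy at B3LYP-D3(BJ)/def2-SVP in the gas phase is 13.9 kcal/mol above the complex of the two partners, with C3-C4 at 2.31 Å (bond order 0.21), O2-C1 at 2.44 Å (0.15).

Where does the transition state lie? The transition state comes at 31% of the stretch of the path in which the bonds change.

How far have the forming bonds come there? The two forming bonds have made 25% of their change in bond order at the transition state, on average: by that measure (under 40% early, over 60% late) it is early; where it lies on the way, in per cent of the stretch, is another measure.

How high is the barrier? The calculation gives a barrier that comes to 14.3 kcal/mol in electronic energy above the complex of the two partners at B3LYP-D3(BJ)/def2-SVP in the gas phase. Beside it stands a barrier that comes to 16.8 kcal/mol in electronic energy above the complex of the two partners at ωB97M-V/def2-TZVP//B3LYP-D3(BJ)/def2-SVP in the gas phase.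

I go on along the path and look again at C3-C4 and O2-C1. At 76% of the stretch of the path in which the bonds change, the electronic energy at B3LYP-D3(BJ)/def2-SVP in the gas phase is 11.6 kcal/mol below the complex of the two partners, with C3-C4 at 1.67 Å (bond order 0.88), O2-C1 at 1.94 Å (0.65). From the point at 76% of that stretch the energy has 29.5 kcal/mol yet to fall to the minimum at the product end of the path. The step has a reaction energy that comes to -41.1 kcal/mol in electronic energy between the minima at the two ends of the path at B3LYP-D3(BJ)/def2-SVP in the gas phase. On the same geometries the more reliable ωB97M-V/def2-TZVP gives this step a reaction energy of -49.8 kcal/mol.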